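`C/[C:4](=[N:1]\c1ccc(Br)cc1)[O:8][c:2]1ccccc1`

The bonds at issue are C2-N1 and C2-O8, in the step `C/[C:4](=[N:1]\c1ccc(Br)cc1)[O:8][c:2]1ccccc1>>C[C:4]([N:1](c1ccc(Br)cc1)[c:2]1ccccc1)=[O:8]`. The step drawn here, read from left to right, is a Chapman rearrangement. The molecule on the left is an aryl imidate: O8 links C4 to C2, a carbon of an unsubstituted phenyl ring, and a double bond joins C4 to N1. The molecule on the right is a tertiary amide, a diarylacetamide in which C4 carries a carbonyl oxygen, O8, and N1 bears two aryl rings. On the product side C2-N1 is the new bond, and C2-O8 is gone. C4-N1 drops to a single bond, and O8-C4 rises to a double bond. The three atoms O8, C4 and N1 make up a unit that carries C2 at one end on the left and at the other end on the right. O8 has two bonded partners in the imidate and one in the amide. N1 has two bonded partners in the imidate and three in the amide, where C2 is the added one. The second ring is a para-bromophenyl group on N1, with the bromine atom opposite the ring carbon bonded to N1, and C4 carries a methyl group. Each side holds two six-membered rings and no formal charge.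

The class is one in which one molecule becomes another; the level is B3LYP-D3(BJ)/def2-SVP in the gas phase, for geometries and harmonic frequencies too; the two reaction energies told here are taken between the reactant and the product, each at its lowest located minimum, as the product side's energy less the reactant side's. The correction of this step is +0.5 kcal/mol: its reaction energy is -16.0 kcal/mol in electronic energy and -15.5 kcal/mol with zero-point energy. Zero-point energy is what vibrations hold even at absolute zero; no molecule is gained or lost here, so the correction reflects stiffer or softer vibrations, not more or fewer of them. Whatever the class, over 14,077 computed steps in which one molecule becomes another, the largest with 26 non-hydrogen atoms, around a median of 0.0 kcal/mol, four in five of the corrections lie from -0.9 kcal/mol to +1.8 kcal/mol; a step of an unknown class can go by its electronic reaction energy alone, give or take 1.8 kcal/mol. Within the class, over 151 counted steps, the correction has its median at +0.6 kcal/mol; +0.3 kcal/mol to +0.8 kcal/mol holds four of five; this step's own correction lies inside that range. With the class known, add 0.6 kcal/mol to a further step's electronic reaction energy to get the one with zero-point energy, with a margin of 0.3 kcal/mol, as far as that range reaches from the median; the margins told here describe the correction's spread, not the reaction energy's accuracy. This step by the coarser rule: -16.0 kcal/mol unchanged, against -15.5 kcal/mol from the calculation, a gap of 0.5 kcal/mol, inside that rule's margin of 1.8 kcal/mol. By the class's rule the estimate is -16.0 kcal/mol plus 0.6 kcal/mol, or -15.4 kcal/mol: a gap of 0.1 kcal/mol to the computed -15.5 kcal/mol, inside that rule's margin of 0.3 kcal/mol; here the class's rule comes nearer.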